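`O=[N+]([O-])/[CH:3]=[CH:7]/[CH:9]=[CH2:8].Brc1ccc(C[CH:4]=[O:5])cc1`

C3-C4 and C8-O5 are the two bonds to be made in `O=[N+]([O-])/[CH:3]=[CH:7]/[CH:9]=[CH2:8].Brc1ccc(C[CH:4]=[O:5])cc1>>O=[N+]([O-])[C@H:3]1[CH:7]=[CH:9][CH2:8][O:5][C@@H:4]1Cc1ccc(Br)cc1`. C3 carries the nitro group, C8 is the methylene end of the diene, C4 is the aldehyde carbon and O5 is its oxygen. Alongside the two new bonds, C3-C7 drops to a single bond, C9-C8 drops to a single bond, C4-O5 drops to a single bond, and C7-C9 rises to a double bond. Going round the product ring, we meet C3, C7, C9, C8, O5 and C4, six atoms in all. C3 and C4 stand side by side in that ring, and O5 links C4 to C8. The nitro group stays on C3 and is carried through unchanged as drawn.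

What then differs from member to member? Every member starts from the same nitro diene, `[CH2:8]=[CH:9]/[CH:7]=[CH:3]/[N+](=O)[O-]`, and the variation lies in the aldehyde. The 4-bromophenyl member uses `[O:5]=[CH:4]Cc1ccc(Br)cc1`, the fluoro member uses `[O:5]=[CH:4]CF`, the 4-fluorophenyl member uses `[O:5]=[CH:4]Cc1ccc(F)cc1`, and the pentafluorophenyl member uses `[O:5]=[CH:4]Cc1c(F)c(F)c(F)c(F)c1F`. In all four, C4 is bound to a methylene carbon, and the varied group hangs on that carbon. The reacting atoms C3, C4, C8 and O5 are the same throughout.

How do the members group as drawn? Three carry a benzene ring on the methylene, and the fluoro member carries a single fluorine atom there. In the fluoro member, then, the halogen stands on the carbon bound to C4. In the 4-bromophenyl and 4-fluorophenyl members, the halogen stands across the benzene ring from the methylene. In the pentafluorophenyl member, fluorine stands on all five free ring carbons, two of them beside the ring carbon that holds the methylene.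

How high is the climb to the transition state in each case? Energies are given in electronic energy at ωB97M-V/def2-TZVP//B3LYP-D3(BJ)/def2-SVP in the gas phase and a barrier is counted from the separated molecules, unless something else is named. Each member's transition state is the exo one; the endo paths are not compared here. Across the four ring closures, in rising order of the barrier in electronic energy above the separated molecules at ωB97M-V/def2-TZVP//B3LYP-D3(BJ)/def2-SVP in the gas phase: the 4-bromophenyl member, 20.5 kcal/mol, and the 4-fluorophenyl member, 20.9 kcal/mol, about the same; the fluoro member, 22.3 kcal/mol; the pentafluorophenyl member, 24.5 kcal/mol. The calculation spreads these barriers over a range of 4.0 kcal/mol between the lowest and the highest value of the barrier in electronic energy above the separated molecules at ωB97M-V/def2-TZVP//B3LYP-D3(BJ)/def2-SVP in the gas phase in the series.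

Which other quantity changes from member to member along with the barrier? One quantity at a time is the way to ask, beginning with a distance. C4 is the reacting atom that carries the methylene, and it is one end of C3-C4. How long is that bond at the transition state? In rising order of the length of C3-C4 at the transition state: the 4-bromophenyl member, 2.16 Å, and the 4-fluorophenyl member, 2.16 Å, and the fluoro member, 2.18 Å, about the same; the pentafluorophenyl member, 2.22 Å.

And the other new bond, the one that closes the ring through the oxygen? The optimised structures have C8-O5 measuring 1.93 Å at the transition state of the 4-bromophenyl member and C8-O5 measuring 1.95 Å at the transition state of the fluoro member. Beside them stand C8-O5 measuring 1.93 Å at the transition state of the 4-fluorophenyl member and C8-O5 measuring 1.91 Å at the transition state of the pentafluorophenyl member.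

How far has each new bond come at the transition state, member by member? Charges are IAO charges and bond orders are Wiberg bond orders in the IAO basis, at B3LYP-D3(BJ)/def2-SVP. The 4-bromophenyl member comes up for inspection here: C3-C4 stands at 41% of its change in bond order at the transition state of the 4-bromophenyl member and C8-O5 stands at 43% of its change in bond order. Comparing the pair within that member, at the transition state of the 4-bromophenyl member, C8-O5 and C3-C4 are about equally far along. Turning to the fluoro member, C3-C4 stands at 37% of its change in bond order at the transition state of the fluoro member and C8-O5 stands at 41% of its change in bond order. For that pair, at the transition state of the fluoro member, C8-O5 and C3-C4 are about equally far along. With the 4-fluorophenyl member, C3-C4 stands at 40% of its change in bond order at the transition state of the 4-fluorophenyl member and C8-O5 stands at 43% of its change in bond order. Here too the pair can be compared: at the transition state of the 4-fluorophenyl member, C8-O5 and C3-C4 are about equally far along. That leaves the pentafluorophenyl member, where C3-C4 stands at 37% of its change in bond order at the transition state of the pentafluorophenyl member and C8-O5 stands at 45% of its change in bond order.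

Where does each transition state stand on the path from the two molecules to the ring? The transition state of the 4-bromophenyl member is central, and the transition state of the fluoro member is early. Of the remaining two, the transition state of the 4-fluorophenyl member is central, and the transition state of the pentafluorophenyl member is central.

What do the two aldehyde atoms carry in charge? O5 takes up C8, and C4 takes up C3. For the oxygen, the calculation finds O5 with a charge of -0.41 e at the transition state of the 4-bromophenyl member and O5 with a charge of -0.39 e at the transition state of the fluoro member. Beside these stand O5 with a charge of -0.41 e at the transition state of the 4-fluorophenyl member and O5 with a charge of -0.38 e at the transition state of the pentafluorophenyl member. For the carbon, the computed structures have C4 with a charge of 0.18 e at the transition state of the 4-bromophenyl member and C4 with a charge of 0.16 e at the transition state of the fluoro member. The remaining pair shows C4 with a charge of 0.18 e at the transition state of the 4-fluorophenyl member and C4 with a charge of 0.18 e at the transition state of the pentafluorophenyl member.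

One quantity remains, and it belongs to the whole change from the separate molecules to the ring. Across the same four members, in rising order of the reaction energy in electronic energy between the separate, relaxed molecules of the two sides at ωB97M-V/def2-TZVP//B3LYP-D3(BJ)/def2-SVP in the gas phase: the 4-bromophenyl member, -29.5 kcal/mol, and the 4-fluorophenyl member, -29.0 kcal/mol, about the same; the pentafluorophenyl member, -27.9 kcal/mol, and the fluoro member, -27.4 kcal/mol, about the same.

Does the reaction energy go along with the barrier here?

Among the four members, in every pair that differs in both, the lower barrier in electronic energy above the separated molecules at ωB97M-V/def2-TZVP//B3LYP-D3(BJ)/def2-SVP in the gas phase goes with the lower reaction energy between the separate, relaxed molecules of the two sides; in one further pair the barrier differs though the reaction energy does not.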